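The forecaster could see the two structures, the list of bonds that change and the method to be used, and it could see no energy, no length and no charge from the calculation. The reaction as drawn is `C/[C:2](N)=[C:8](/N)[CH:9]=[C:7](N)N>>C[C:2]1(N)[C:7](N)(N)[CH:9]=[C:8]1N`. On the left, C2 carries a methyl group and an amino group and is double-bonded to C8. C8 carries one amino group, C9 carries a hydrogen, and C7 carries two amino groups and is double-bonded to C9. On the right, C2 and C7 are joined, so a four-membered ring of C2, C7, C9 and C8 has closed. C7-C2 forms, C8-C9 rises to a double bond, and C8-C2 and C7-C9 each drop to a single bond. One bond forms and none breaks.

The forecaster reasoned that this was a ring closure of a diene, with the end carbons C2 and C7 bonding to each other. It reasoned that the nitrogen lone pairs were shared with the diene in the reactant, and that this gave the open form extra stabilization. The forecaster argued that the amines on C2 and C7 would lose that sharing once those carbons became tetrahedral. It expected the small ring with its five substituents to add to the cost. The forecaster concluded that the closure should be distinctly uphill, more so than for a bare diene. The forecaster inferred a late transition state that should look like the product, with C2 and C7 already pyramidalized and twisted. The forecaster expected a barrier above the usual range for diene closures, since the reactant would have to give up its extra conjugation. It reasoned that such a late geometry would bring C7 and C2 close together.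

Now to the calculation, one item at a time, and energy comes first. The level is M06-2X/def2-TZVP//B3LYP-D3(BJ)/def2-SVP in the gas phase and the energies are given in electronic energy, unless something else is named; a barrier is counted from the minimum at the reactant end of the path. The calculation finds a single imaginary frequency of 287i cm-1, and the path has a single stage. Across the whole step the computed figure is a 13.3 kcal/mol reaction energy in electronic energy between the minima at the two ends of the path at M06-2X/def2-TZVP//B3LYP-D3(BJ)/def2-SVP in the gas phase. The climb comes out as a 42.6 kcal/mol barrier in electronic energy above the minimum at the reactant end of the path at M06-2X/def2-TZVP//B3LYP-D3(BJ)/def2-SVP in the gas phase. The blind forecast of 37.0 kcal/mol for the barrier in electronic energy above the minimum at the reactant end of the path at M06-2X/def2-TZVP//B3LYP-D3(BJ)/def2-SVP in the gas phase was 5.6 kcal/mol too low.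

Next comes the new bond between the two end carbons. The optimised structures give a C7-C2 distance of 1.62 Å at the product end of the path and a C7-C2 distance of 2.24 Å at the transition state. The forecast of 2.10 Å for C7-C2 was 0.14 Å too short, which counts as a hit.

How far have the bonds come, and what happens to the two carbons that join? By bond order is meant the Wiberg bond order in the IAO basis, by charge the IAO charge, at B3LYP-D3(BJ)/def2-SVP. The carbon with the methyl group shows C2 with a charge of -0.03 e at the reactant end of the path and C2 with a charge of 0.06 e at the transition state. The carbon with two amino groups shows C7 with a charge of 0.24 e at the reactant end of the path and C7 with a charge of 0.19 e at the transition state. For the new bond the calculation has C7-C2 with a bond order of 0.37, and C7-C2 has made 39% of its change in bond order. The other three ring bonds stand at C8-C2 with a bond order of 1.22, C7-C9 with a bond order of 1.26 and C8-C9 with a bond order of 1.45. The blind forecast that the transition state would be late does not hold: the transition state is early.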